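Question: for the hydrogen shift `N[C@H:5]1C[C-:9](O)[O+:1]=[N:3]1>>N[C:5]1=[N:3][O:1][CH:9](O)C1`, how high is the barrier at each level applied, and how far does the number move when the level changes?

Answer: One bond has to be made and one broken. C9-H5 forms and C5-H5 breaks. In the reactant `N[C@H:5]1C[C-:9](O)[O+:1]=[N:3]1`, H5 stands on C5, the ring carbon that also bears the amino group and is joined to N3. C9 bears the hydroxyl group and a formal negative charge, and it is bonded to O1, which is drawn with a formal positive charge and a double bond to N3. In the product `N[C:5]1=[N:3][O:1][CH:9](O)C1`, the former H5 stands on C9, the formal charges are gone, O1-N3 drops to a single bond, and C5-N3 rises to a double bond. Both molecules are five-membered rings as drawn, and the ring skeleton stays intact.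

At the saddle point the reacting atoms form a ring of four atoms. The saddle point and the minima on both sides of it were optimised at B3LYP-D3(BJ)/def2-SVP in the gas phase; each further level enters as a single point on those geometries.

Three things are open. What does the climb from the reactant minimum cost at the level of the geometries? What do the further levels make of the same climb? What is the energy change between the two ends of the path?

A convention comes in front of the energies: unless something else is named, an energy here is an electronic energy at B3LYP-D3(BJ)/def2-SVP in the gas phase, and a barrier is counted from the minimum at the reactant end of the path.

The barriers come next: on the geometries optimised at B3LYP-D3(BJ)/def2-SVP, the saddle point's and those of the minima on both sides, the barrier in electronic energy above the minimum at the reactant end of the path in the gas phase comes to 17.9 kcal/mol at B3LYP-D3(BJ)/def2-SVP, 18.0 kcal/mol at B3LYP/def2-SVP, 20.6 kcal/mol at M06-2X/def2-TZVP and 19.5 kcal/mol at ωB97M-V/def2-TZVP.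

Now the reaction energies, level by level. With the geometries' own level the step has a reaction energy of -52.2 kcal/mol in electronic energy between the minima at the two ends of the path at B3LYP-D3(BJ)/def2-SVP in the gas phase. Leaving the dispersion term out gives a reaction energy of -52.1 kcal/mol in electronic energy between the minima at the two ends of the path at B3LYP/def2-SVP//B3LYP-D3(BJ)/def2-SVP in the gas phase. The third level yields a reaction energy of -54.9 kcal/mol in electronic energy between the minima at the two ends of the path at M06-2X/def2-TZVP//B3LYP-D3(BJ)/def2-SVP in the gas phase. The fourth yields a reaction energy of -53.9 kcal/mol in electronic energy between the minima at the two ends of the path at ωB97M-V/def2-TZVP//B3LYP-D3(BJ)/def2-SVP in the gas phase.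

What remains is the shifts of the barrier against the geometries' own level, in the same order. As for dispersion, at B3LYP-D3(BJ)/def2-SVP, in electronic energy, the D3(BJ) dispersion term moves the barrier, counted from the minimum at the reactant end of the path, by 0.0 kcal/mol, which counts as about the same. In electronic energy in the gas phase, the change from B3LYP-D3(BJ)/def2-SVP to M06-2X/def2-TZVP//B3LYP-D3(BJ)/def2-SVP raises the barrier, counted from the minimum at the reactant end of the path, by 2.7 kcal/mol. In electronic energy in the gas phase, the change from B3LYP-D3(BJ)/def2-SVP to ωB97M-V/def2-TZVP//B3LYP-D3(BJ)/def2-SVP raises the barrier, counted from the minimum at the reactant end of the path, by 1.6 kcal/mol.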